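Given the reaction `CC(C)(C)C[C:5]#[CH:3].C[B:7](C)[Cl:2]>>CC(C)(C)C/[C:5](=[CH:3]/[B:7](C)C)[Cl:2]`, which of its two new bonds has come further at the transition state?

As drawn, from left to right, this step is a haloboration of an alkyne, boron and the halogen adding to one side over four centres. Partner A is `[CH:3]#[C:5]CC(C)(C)C`, which bears C3 and C5, and partner B is `C[B:7](C)[Cl:2]`, which bears Cl2 and B7. Reading the drawing, C3 is the terminal carbon of the triple bond and carries a hydrogen, while C5 carries a methylene group, which in turn bears a tert-butyl group. Boron carries two methyl groups besides its chlorine. Two bonds form, C3-B7 and C5-Cl2, and one breaks, B7-Cl2, while C3-C5 goes from a triple bond to a double bond as drawn. Several questions are open. Do the three bonds change to the same extent at the saddle point? Which partner hands over electrons, and what does bending each partner into shape cost? How high is the climb, and where does the step end?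

The charges are IAO charges and the bond orders are of Wiberg's kind, in the IAO basis, at B3LYP-D3(BJ)/def2-SVP. The optimised transition state, with a single imaginary frequency of 278i cm-1, has C3-B7 at 1.70 Å and C5-Cl2 at 2.48 Å and B7-Cl2 at 2.03 Å at the transition state. Those lengths need their end points. The breaking bond starts from B7-Cl2 at 1.80 Å at the reactant end of the path. The new bonds finish with C3-B7 at 1.56 Å at the product end of the path and C5-Cl2 at 1.77 Å. In terms of bond order, C3-B7 has covered 63% of the way to its product bond order at the transition state, and C5-Cl2 has covered 22% of the way to its product bond order. B7-Cl2 has covered 40% of the way to its product bond order. At the transition state, C5-Cl2 is less advanced than C3-B7, and this is a central transition state.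

Turning to the electrons, partner A has given up 0.33 e of charge at the transition state, and partner B has taken up 0.33 e of charge at the transition state. Within partner A, the calculation shows a charge of -0.01 e on C5 at the reactant end of the path beside a charge of 0.21 e on C5 at the transition state. Within partner B, it shows a charge of -0.13 e on Cl2 at the reactant end of the path beside a charge of -0.27 e on Cl2 at the transition state.

The setting, unless another is named: electronic energy, ωB97M-V/def2-TZVP//B3LYP-D3(BJ)/def2-SVP, the gas phase, with a barrier measured from the separated molecules. On that footing the climb comes to a 15.6 kcal/mol barrier at ωB97M-V/def2-TZVP//B3LYP-D3(BJ)/def2-SVP in the gas phase, in electronic energy, above the separated molecules. For the cost of bending, the 16.7 kcal/mol of electronic energy to distort partner A, the 28.4 kcal/mol of electronic energy to distort partner B and the electronic interaction energy of -33.2 kcal/mol between them add up to the barrier of 11.9 kcal/mol in electronic energy above the separated molecules at B3LYP-D3(BJ)/def2-SVP in the gas phase. The electronic distortion energy of partner B at B3LYP-D3(BJ)/def2-SVP in the gas phase, 28.4 kcal/mol, is larger than that of partner A, 16.7 kcal/mol. The step closes with a -11.0 kcal/mol reaction energy at ωB97M-V/def2-TZVP//B3LYP-D3(BJ)/def2-SVP in the gas phase, in electronic energy, between the separate, relaxed molecules of the two sides.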